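What does the step `FC(F)(F)Oc1ccc([C:4]#[N+:8][S-:2])cc1.Cl[C:7]#[CH:6]>>FC(F)(F)Oc1ccc(-[c:4]2[n:8][s:2][cH:6][c:7]2Cl)cc1` do to its bonds, and what does its barrier say about a further step of its class?

As drawn, from left to right, this step is a 1,3-dipolar cycloaddition of a nitrile sulfide to an alkyne.

Two bonds have to be made, C4-C7 and S2-C6, and none has to be broken. The nitrile sulfide `FC(F)(F)Oc1ccc([C:4]#[N+:8][S-:2])cc1` offers a chain of three atoms, C4, N8 and S2. C4 is joined to N8 by a triple bond, N8 carries a formal positive charge, and S2, at the end of the chain, carries a formal negative charge. At the other end, C4 bears a benzene ring, and a trifluoromethoxy group stands on the ring carbon para to that link. The alkyne `Cl[C:7]#[CH:6]` offers the triple bond C7-C6, with chlorine on C7 and hydrogen on C6. The product `FC(F)(F)Oc1ccc(-[c:4]2[n:8][s:2][cH:6][c:7]2Cl)cc1` is an isothiazole with five ring atoms, in the sequence C4, N8, S2, C6, C7, and it carries no formal charges. The bonds C4-N8 and C7-C6, drawn triple in the reactants, are ring bonds there. The chlorine on C7 stands next to the carbon with the benzene ring, and the hydrogen on C6 stands next to the sulfur.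

Nothing was optimised in a solvent model: the gas-phase geometries are kept, and the energy in such a model is computed on them as they are; barriers are heights above the separated molecules; barriers are told in electronic energy, at B3LYP-D3(BJ)/def2-SVP. This step's barrier stands at 8.3 kcal/mol in the gas phase and at 10.7 kcal/mol in a conductor-like polarizable continuum model of acetonitrile, and the shift is +2.4 kcal/mol. In the class as counted, 413 steps, the shift of the barrier has +2.5 kcal/mol as its median and +1.9 kcal/mol to +3.8 kcal/mol as the span of eight in ten; this step is one of the counted; it lies within that span. As for a further step of this class, the barrier in the conductor-like model of acetonitrile is estimated as the one in the gas phase plus 2.5 kcal/mol; the margin on that is 1.3 kcal/mol, the span's greatest distance from the median; the margin tells how well the one medium's barrier can stand in for the other's, nothing on the continuum model's accuracy; more than half of the median shift is margin here (1.3 kcal/mol of 2.5 kcal/mol): the direction carries to a further step, the size much less so. Worked through for this step, 8.3 kcal/mol plus 2.5 kcal/mol equals 10.8 kcal/mol, while the conductor-like model of acetonitrile gives 10.7 kcal/mol; the gap, 0.1 kcal/mol, lies inside the margin; without the 2.5 kcal/mol of the rule the gap is 2.4 kcal/mol.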